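What does the path of the step `CO[C:2](=[O:9])[C@H:5](C)[Si:1](C)(C)C>>CO/[C:2]([O:9][Si:1](C)(C)C)=[CH:5]\C` look like, and how high is its barrier?

On the left, C5 carries a hydrogen, a methyl group and Si1, and Si1 in turn carries three methyl groups. C5 is also joined to C2, the carbon of the ester group. C2 bears the methoxy group and the carbonyl oxygen O9, to which it is doubly bonded. On the right, Si1 sits on O9, and C2 and C5 are joined by a double bond. The step drawn here, read from left to right, is a 1,3-shift of a silyl group from carbon to oxygen. Read from the drawings, Si1-O9 forms and Si1-C5 breaks, C5-C2 rises to a double bond and C2-O9 drops to a single bond.

From these structures alone, one would expect Si1 to expand its coordination. The forecaster reasoned that O9 would start to bind to Si1 while Si1-C5 was still largely intact. It expected Si1-O9 to change ahead of Si1-C5. The forecaster pictured a single passage over one transition state with no intermediate, so that the path would run in one stage. It judged that the transition state would be central, since silicon-oxygen bonding would be needed before the carbon departs. The forecaster reasoned that C5 would have to build up negative charge on the way, and it expected that to weigh on the barrier.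

Now the calculation. Unless something else is named, an energy here is an electronic energy at B3LYP-D3(BJ)/def2-SVP in the gas phase, and a barrier is counted from the minimum at the reactant end of the path. In addition, the charges are IAO charges and the bond orders are of Wiberg's kind, in the IAO basis.

The atoms to watch are Si1, O9 and C5, and at 3% of the stretch of the path in which the bonds change the electronic energy at B3LYP-D3(BJ)/def2-SVP in the gas phase is 15.3 kcal/mol above the minimum at the reactant end of the path, with Si1-O9 at 2.51 Å (bond order 0.07), Si1-C5 at 2.00 Å (0.75).

Where does the transition state lie? The transition state comes at 56% of the stretch of the path in which the bonds change. The blind forecast that the transition state would be central holds: judged by how far the bond changes have come at the transition state, 57% on average (under 40% early, over 60% late), the transition state is central; the per cent of the stretch says where it lies on the way, which is another measure.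

How far has each bond at Si1 come there? At the transition state, Si1-C5 and Si1-O9 are about equally far along.

Do the two bonds change together or one after the other? The blind forecast that Si1-O9 would change before Si1-C5 along the path stays open: the calculation does not settle it. As for the shape of the path, the forecast that the path would run in one stage holds: along the path the bonds change in one stage.

How high is the barrier? The calculation gives a barrier in electronic energy above the minimum at the reactant end of the path at ωB97M-V/def2-TZVP//B3LYP-D3(BJ)/def2-SVP in the gas phase that comes to 34.6 kcal/mol. Beside it stands a barrier in electronic energy above the minimum at the reactant end of the path at B3LYP-D3(BJ)/def2-SVP in the gas phase that comes to 38.0 kcal/mol. The blind forecast of 32.0 kcal/mol for the barrier in electronic energy above the minimum at the reactant end of the path at B3LYP-D3(BJ)/def2-SVP in the gas phase lies 6.0 kcal/mol under the calculated value.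

On the far side of the transition state, the atoms to read are again Si1, O9 and C5, and at 75% of the stretch of the path in which the bonds change the electronic energy at B3LYP-D3(BJ)/def2-SVP in the gas phase is 33.5 kcal/mol above the minimum at the reactant end of the path, with Si1-O9 at 1.83 Å (bond order 0.58), Si1-C5 at 2.56 Å (0.13).

The point at 75% of that stretch is not the path's end: its energy stands 27.3 kcal/mol above the minimum at the product end of the path. The step has a reaction energy of 6.2 kcal/mol in electronic energy between the minima at the two ends of the path at B3LYP-D3(BJ)/def2-SVP in the gas phase.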